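The groups at the reacting atoms can be read from the drawing: `CO[C:8]1=[CH:5][C@H:2]2[O:1][C:9](=O)[C@@H:3]1[C:7](OC)=[C:10]2C>>CO[c:8]1[cH:5][cH:2][c:10](C)[c:7](OC)[cH:3]1.O=[C:9]=[O:1]`.

The step drawn here, read from left to right, is a retro-Diels-Alder loss of carbon dioxide from the bicyclic adduct of a 2-pyrone and an alkyne.

What sits at the atoms that lose bonds? C2 and C3 are the bridgeheads of the reactant, and each carries one hydrogen. C2 bears O1 and stands next to C5 and C10, and C10 carries a methyl group. C3 bears C9 and stands next to C7 and C8, each of which carries a methoxy group. O1 and C9 make up the lactone bridge, with a carbonyl oxygen on C9. The two other bridges are the double bonds C8-C5 and C7-C10.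

What stands on the product side? One molecule is carbon dioxide, built from C9, O1 and the carbonyl oxygen. The other is a benzene ring of the six carbons C8, C5, C2, C10, C7 and C3, with methoxy groups on C8 and C7 and a methyl group on C10. C5, C2 and C3 carry its ring hydrogens.

Which bonds are gone, and which are new? C3-C9 breaks and C2-O1 breaks. No bond joins two atoms that were apart in the reactant. O1-C9 rises to a double bond in carbon dioxide. C8-C5 and C7-C10 become bonds of the benzene ring, as do the single bonds C3-C8, C3-C7, C5-C2 and C2-C10.

Only the level of the energy changes: the geometries are those of B3LYP-D3(BJ)/def2-SVP; all energies are electronic energies in the gas phase; each reaction energy is taken between the separate, relaxed molecules of the two sides.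

At B3LYP-D3(BJ)/def2-SVP this step's reaction energy is -46.6 kcal/mol; at ωB97M-V/def2-TZVP it is -43.3 kcal/mol, a shift of +3.3 kcal/mol.

Over 367 counted steps of this class, the median shift is +3.6 kcal/mol and eight of ten fall between +3.0 kcal/mol and +4.4 kcal/mol; among those counted, this step lies inside that span.

For a further step of this class, the class's rule gives its reaction energy at ωB97M-V/def2-TZVP as the one at B3LYP-D3(BJ)/def2-SVP plus 3.6 kcal/mol, allowing 0.8 kcal/mol (how far the span above reaches from its median); such a margin covers the move from one level to the other and says nothing of the error left at the second.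

Worked on this step, -46.6 kcal/mol plus 3.6 kcal/mol makes -43.0 kcal/mol, where ωB97M-V/def2-TZVP gives -43.3 kcal/mol, 0.3 kcal/mol away, inside the margin.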